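`C=C(C#[C-:2])[N+:3](C)=[CH2:7].[CH4:9]`

Which of C9-C2, C7-H9, C9-H9 and C7-N3 are made, and which are broken, in `C=C(C#[C-:2])[N+:3](C)=[CH2:7].[CH4:9]>>C=C(C#[C:2][CH3:9])[N:3](C)[CH3:7]`?

In this step, as in every member of its class, a carbon-carbon bond forms, a carbon-hydrogen bond forms, a carbon-hydrogen bond breaks and a carbon-nitrogen double bond becomes a single bond; the members are steps that start from two molecules, all from a public data set and recomputed here. The class takes in which changing bonds share an atom and leaves out all else in a structure; in size the members go up to 10 non-hydrogen atoms.

What is the charged reactant? It is an open chain with two formal charges. At one end stands C2, a terminal alkyne carbon with a negative formal charge and no hydrogen. The other alkyne carbon is joined to an unlabelled alkene carbon, which bears a terminal methylene group and N3. N3 carries the positive formal charge, a methyl group and a double bond to C7, a methylene carbon.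

What does the second reactant bring? It is methane: C9 with four hydrogens, one of them H9.

Which partners change at the reacting atoms? The C9-H9 bond breaks. C9-C2 forms, joining the methane carbon to the charged alkyne end. C7-H9 forms, placing H9 on the methylene carbon. C7-N3 drops to a single bond.

What is new in the product? C2 bears C9 as a methyl group and has lost its formal charge. C7 is a methyl group on N3, and N3 is a neutral amine nitrogen with two methyl groups and the alkene carbon as its substituents.

Both barriers count from the separated molecules, at B3LYP-D3(BJ)/def2-SVP in the gas phase, with geometries and harmonic frequencies of that level; in this class two molecules meet at the saddle point. At absolute zero the vibrations still hold energy, the zero-point energy; its change up to the saddle point corrects the electronic barrier. For this step the calculation gives 40.2 kcal/mol in electronic energy and 39.6 kcal/mol with zero-point energy: its correction is -0.6 kcal/mol. In the 64 steps counted for this class the median correction is -0.9 kcal/mol, four in five from -1.6 kcal/mol to -0.2 kcal/mol; this step's correction lies inside that range. With only the electronic barrier of a further step in hand: take off 0.9 kcal/mol, keep 0.7 kcal/mol as margin; at least four of five counted steps lay inside. On this step the rule predicts 39.3 kcal/mol, the calculation finds 39.6 kcal/mol, 0.3 kcal/mol away, inside the margin. With the geometries unchanged, a better level, ωB97M-V/def2-TZVP, gives this step an electronic barrier of 50.6 kcal/mol.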